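Question: what happens along the path of the step `C/[N:3]=[N+:7](\C)[N-:6]C(=O)C(F)F.CC(=O)[C:8]#[CH:4]>>CC(=O)[C:8]1=[CH:4][N:6](C(=O)C(F)F)[N:7](C)[N:3]1C`, where does its transition state lie, and how high is its barrier?

Two bonds have to be made, N3-C8 and N6-C4, and the drawing shows no bond that is broken outright. N3-N7 drops to a single bond, and C8-C4, the triple bond of the alkyne, drops to a double bond.

The structures say which atoms are involved. In `C/[N:3]=[N+:7](\C)[N-:6]C(=O)C(F)F` three nitrogen atoms stand in a chain. N3 carries a methyl group and is doubly bonded to N7. N7 carries the second methyl group and the formal positive charge. N6 carries the formal negative charge and the difluoroacetyl group. In the alkyne `CC(=O)[C:8]#[CH:4]`, C4 carries the hydrogen and C8 carries the acetyl group.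

The drawn product is `CC(=O)[C:8]1=[CH:4][N:6](C(=O)C(F)F)[N:7](C)[N:3]1C`. Its ring has five atoms: N3, N7, N6, C4 and C8. N3 is now bonded to C8 and N7, and N6 to C4 and N7. Each ring atom keeps its substituent: a methyl group on N3, a methyl group on N7, the difluoroacetyl group on N6, the acetyl group on C8 and the hydrogen on C4. The formal charges of the chain are gone from this drawing.

As drawn, from left to right, this step is a 1,3-dipolar cycloaddition of an azimine to an alkyne.

Several things are open. Where on the path does the transition state lie? Do the two new bonds change together or one after the other? How high is the barrier, and what is the reaction energy?

Energies are given in electronic energy at B3LYP-D3(BJ)/def2-SVP in the gas phase, unless something else is named, and a barrier is counted from the complex of the two partners. For the bonds, the charges are IAO charges and the bond orders are of Wiberg's kind, in the IAO basis.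

The things to look at in the molecule are the two new bonds, each with its length and its bond order.

26% into the stretch of the path in which the bonds change, the electronic energy at B3LYP-D3(BJ)/def2-SVP in the gas phase stands at 12.0 kcal/mol above the complex of the two partners; N3-C8 is 2.56 Å long (bond order 0.14), N6-C4 is 2.05 Å long (0.30).

The next place to look at is the saddle point of the path. The transition state lies at 33% of the stretch of the path in which the bonds change, and judged by how far the bond changes have come, the transition state is early. At that saddle point the two new bonds stand unequally: N6-C4 is further along than N3-C8 at the transition state.

How high is this saddle point? The calculation gives a barrier in electronic energy above the complex of the two partners at B3LYP-D3(BJ)/def2-SVP in the gas phase that comes to 12.9 kcal/mol. Beside it stands a barrier in electronic energy above the complex of the two partners at ωB97M-V/def2-TZVP//B3LYP-D3(BJ)/def2-SVP in the gas phase that comes to 16.6 kcal/mol.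

How many stages does the path have? The path has a single stage.

That leaves the sequence of the two new bonds across the whole stretch. Do they change together, or does one of them go ahead? Along the path N3-C8 lags behind N6-C4. N6-C4 is half changed at 38% of the stretch of the path in which the bonds change, and N3-C8 is half changed at 66% of that stretch.

One more place on the path remains to be looked at, beyond the transition state. There the pair to read is again N3-C8 with N6-C4, each with its length and bond order.

99% into the stretch of the path in which the bonds change, the electronic energy at B3LYP-D3(BJ)/def2-SVP in the gas phase stands at 29.2 kcal/mol below the complex of the two partners; N3-C8 is 1.46 Å long (bond order 1.04), N6-C4 is 1.46 Å long (0.97).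

The point at 99% of that stretch is not the path's end: its energy stands 27.8 kcal/mol above the minimum at the product end of the path. The calculation gives a reaction energy in electronic energy between the minima at the two ends of the path at B3LYP-D3(BJ)/def2-SVP in the gas phase that comes to -57.0 kcal/mol.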